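Student: How close did a forecast made from the structures alone come to the calculation on this step?

Tutor: Let us begin with what the forecaster could see, and what not. It had the structures, the bonds that change, the level and the medium. It had no number of the calculation. You can stand where it stood, with the reaction as drawn: `[BH3-:3][NH3+:4].C/[CH:7]=[N:2]/c1ccc(Cl)cc1>>[BH2:3][NH2:4].C[CH2:7][NH:2]c1ccc(Cl)cc1`. As drawn, from left to right, this step is a transfer of two hydrogens from an amine borane to an imine. Partner A is `[BH3-:3][NH3+:4]`, which bears B3, N4, H4 and H3, and partner B is `C/[CH:7]=[N:2]/c1ccc(Cl)cc1`, which bears N2 and C7.

Read the labels with care. H4 leaves N4 and ends on N2, and H3 leaves B3 and ends on C7. So two bonds form, H4-N2 and H3-C7, and two break, H4-N4 and B3-H3. C7-N2, drawn double, drops to a single bond. Keep these bonds in mind; every length below belongs to one of them. Notice that the drawing gives neither a length nor an energy. Those had to come from reasoning.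

Now follow that reasoning. The forecaster reasoned that the two transfers would support each other, with N2 becoming more basic as charge arrived on C7. It thought that the para-chlorophenyl group on N2 would make that atom a poorer proton acceptor, so the transfer of H4 should trail the transfer of H3. The forecaster expected B3-H3 to be substantially broken at the transition state. It expected H4-N4 to be stretched less. The barrier was thought to lie in the range of transfers of this type to polarized double bonds. The forecaster concluded that the transition state would be central.

Now open the calculation. The path runs in one stage, through a saddle point with a single imaginary frequency of 994i cm-1. Take the bonds that break, and begin with H4. For its bond to nitrogen, the path passes from H4-N4 at 1.04 Å at the reactant end of the path to H4-N4 at 1.19 Å at the transition state. The forecast of 1.18 Å for H4-N4 came out 0.01 Å too short, which counts as a hit. Turn to H3. Its bond to boron shows B3-H3 at 1.23 Å at the reactant end of the path and then B3-H3 at 1.37 Å at the transition state. The forecast of 1.40 Å for B3-H3 came out 0.03 Å too long, which counts as a hit.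

The two bonds that form stand at H4-N2 at 1.41 Å and H3-C7 at 1.45 Å. Those same bonds finish as H4-N2 at 1.01 Å at the product end of the path and H3-C7 at 1.11 Å. The motion across the saddle point can be divided among these bonds as well. H4-N2 makes up 35% of the stretching of the four forming and breaking bonds in the imaginary mode, and H4-N4 makes up 28% of the stretching of the four forming and breaking bonds in the imaginary mode. H3-C7 makes up 25% of the stretching of the four forming and breaking bonds in the imaginary mode, and B3-H3 makes up 12% of the stretching of the four forming and breaking bonds in the imaginary mode.

Next comes the look of the transition state, and for that a measure is needed: by bond order is meant the Wiberg bond order in the IAO basis, by charge the IAO charge, at B3LYP-D3(BJ)/def2-SVP. The bond order of H4-N4 at the transition state, 0.56, and that of B3-H3, 0.54, are about the same, and the bond order of H4-N2 at the transition state, 0.34, and that of H3-C7, 0.39, are about the same. Beside them stand a bond order of 1.36 for C7-N2 at the transition state and a bond order of 0.92 for B3-N4. Each bond can also be set against its own two ends of the path. For H4, H4-N4 has made 32% of its change in bond order, and H4-N2 has made 32% of its change in bond order. For H3, B3-H3 has made 44% of its change in bond order, and H3-C7 has made 41% of its change in bond order. At the transition state, H4-N4 and H4-N2 are about equally far along, and at the transition state, B3-H3 and H3-C7 are about equally far along. On average the four forming and breaking bonds stand at 38% of their change in bond order at the transition state. The blind forecast that the transition state would be central does not hold: the transition state is early.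

Now the energy, starting with the convention: unless the sentence names something else, read every energy as electronic energy at ωB97M-V/def2-TZVP on geometries from B3LYP-D3(BJ)/def2-SVP in the gas phase and every barrier as measured from the complex of the two partners. Across the whole step the calculation has a reaction energy of -24.6 kcal/mol in electronic energy between the minima at the two ends of the path at ωB97M-V/def2-TZVP//B3LYP-D3(BJ)/def2-SVP in the gas phase. On the way to the saddle point, each partner pays for taking on its new shape: the electronic distortion energy of partner B at B3LYP-D3(BJ)/def2-SVP in the gas phase, 11.3 kcal/mol, is smaller than that of partner A, 23.3 kcal/mol. A continuum around the molecules comes next. The barrier, counted from the separated molecules, rises by 5.0 kcal/mol on the way from the gas phase into the SMD (solvation model based on density) continuum model of toluene, at B3LYP-D3(BJ)/def2-SVP, in electronic energy. The barrier, counted from the separated molecules, rises by 9.8 kcal/mol on the way from the gas phase into the SMD (solvation model based on density) continuum model of acetonitrile, at B3LYP-D3(BJ)/def2-SVP, in electronic energy.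

That leaves your question about the height itself. Several methods can be asked for it, all on one set of geometries. On the geometries optimised at B3LYP-D3(BJ)/def2-SVP, the saddle point's and those of the minima on both sides, the barrier in electronic energy above the complex of the two partners in the gas phase comes to 16.0 kcal/mol at B3LYP-D3(BJ)/def2-SVP, 18.7 kcal/mol at B3LYP-D3(BJ)/6-31G(d), 18.4 kcal/mol at B3LYP-D3(BJ)/def2-TZVP, 18.8 kcal/mol at M06-2X/6-311+G(d,p) and 21.6 kcal/mol at ωB97M-V/def2-TZVP. The blind forecast of 23.0 kcal/mol for the barrier in electronic energy above the complex of the two partners at ωB97M-V/def2-TZVP//B3LYP-D3(BJ)/def2-SVP in the gas phase came out 1.4 kcal/mol too high, which counts as a hit.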